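Groups at the reacting atoms first, as drawn in `C[OH:5].[H]/N=[C:6](\C)[CH2:8]C>>C[CH3:8].[H]/N=[C:6](\C)[O:5]C`: O5 is the hydroxyl oxygen of methanol, holding H5 and a methyl group; C6 is the imine carbon of the imine of butanone, holding a methyl group, a double bond to a nitrogen that bears one hydrogen, and C8; C8 is a methylene whose other carbon neighbour is a methyl group. What changes in this step is this: a carbon-hydrogen bond forms, a carbon-oxygen bond forms, a carbon-carbon bond breaks and a hydrogen-oxygen bond breaks; the class of this step holds steps that start from two molecules, taken from a public data set and computed anew, that share one pattern of such changes with it. Membership goes by the changing bonds and by which of them share an atom, not by what else the molecules bear; the largest member has 10 non-hydrogen atoms. Worth noting for later: both molecules are neutral as drawn, and neither holds a ring. O5-H5 breaks in methanol, and C8-C6, the single bond joining the ethyl group to the imine carbon, breaks too. Between the partners, C8-H5 forms and C6-O5 forms. At the saddle point the reacting atoms C6, C8, H5 and O5 form a ring of four atoms. The products are ethane, where C8 bears the former H5 in place of C6, and methyl acetimidate, where C6 bears O5 in place of C8. Electronic energies in the gas phase, barriers from the separated molecules; both levels on geometries from B3LYP-D3(BJ)/def2-SVP. The barrier of this step: 74.0 kcal/mol at B3LYP-D3(BJ)/def2-SVP; 82.1 kcal/mol at ωB97M-V/def2-TZVP; the move, +8.1 kcal/mol. For that change the class's median is +8.8 kcal/mol over 69 steps computed alike; eight of ten lie between +6.8 kcal/mol and +10.3 kcal/mol; this step lies inside that span. Take the barrier at B3LYP-D3(BJ)/def2-SVP of a next step computed alike and add the median of its class; the barrier at ωB97M-V/def2-TZVP should lie within 2.0 kcal/mol of that: it held in eight of ten or more of these steps. Left as it stands, this step's 74.0 kcal/mol at B3LYP-D3(BJ)/def2-SVP lies 8.1 kcal/mol from its barrier at ωB97M-V/def2-TZVP; the class's median added gives a sum of 82.8 kcal/mol, 0.7 kcal/mol away: within the allowance. This step belongs to the 69 steps counted.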